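Question: the reactant `[H]/N=C(\N)[C:2](=[NH:5])[C:1](=N\[H])/[CH:9]=N/[H]` can close to a three-membered ring in two ways; what separates the two channels, how does each saddle point look, and how high does each barrier stand?

Read the structure as drawn. C1 and C2 are neighbouring carbon atoms, and each carries an imine nitrogen by a double bond. The imine nitrogen on C2 is N5. C2 also bears the amidine group, a carbon with one amino nitrogen and one imine nitrogen. C1 also bears C9, the carbon of an aldimine group with one hydrogen on it.

In the product C9 is bonded to C2, and N5 bridges C1 and C2. Four bonds are involved. C2-C9 forms. C1-N5 forms. C1-C9 breaks. C2-N5 drops to a single bond. The aldimine group has changed its carbon, and the ring of C1, C2 and N5 is closed. The reacting atoms C1, C2, N5 and C9 form a ring of four atoms at the saddle point.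

Both channels share this list of bonds. They differ in the product alone: channel 1 gives `[H]/N=C(\N)[C:2]1(/[CH:9]=N/[H])[NH:5]/[C:1]1=N/[H]` and channel 2 gives `[H]/N=C(\N)[C:2]1(/[CH:9]=N/[H])[NH:5]/[C:1]1=N\[H]`, which differ in the drawn geometry of the imine double bond outside the ring, on C1. Three things are open. How long are the changing bonds at each saddle point? Which of them has come furthest there? How high is each barrier?

Take the lengths. The saddle point of channel 1 shows 1.77 Å for C2-C9 and 2.48 Å for C1-N5 and 2.16 Å for C1-C9 at the transition state of channel 1. That of channel 2 shows 1.86 Å for C2-C9 and 2.44 Å for C1-N5 and 2.19 Å for C1-C9 at the transition state of channel 2. Set side by side, C2-C9 at the transition state of channel 1, 1.77 Å, is shorter than that bond at the transition state of channel 2, 1.86 Å, and C1-N5 at the transition state of channel 1, 2.48 Å, is longer than that bond at the transition state of channel 2, 2.44 Å.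

For the progress of the bonds a convention is needed: by bond order is meant the Wiberg bond order in the IAO basis, by charge the IAO charge, at B3LYP-D3(BJ)/def2-SVP on the data set's geometries. Among the changing bonds, at the transition state of channel 1, C1-C9 is further along than C2-C9, and at the transition state of channel 1, C2-C9 is further along than C1-N5. For the other channel, C1-C9 is further along than C2-C9 at the transition state of channel 2, and C2-C9 is further along than C1-N5 at the transition state of channel 2. On the position of the saddle points, the transition state is central in both channels. On the charges, the two channels are about the same in the charge on C9, the charge on C1, the charge on N5 and the charge on C2, all at the transition state.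

Now the energies, with their convention: what follows is electronic energy at B3LYP-D3/TZVP in the gas phase wherever nothing else is named, with each barrier counted from the reactant as the data set optimised it on its own. The energies are the RGD1 data set's own, at B3LYP-D3/TZVP; the set assigned each saddle point to its reaction with a trained classifier and reports no path followed from any of them at a DFT level; bond orders and charges are ours, at B3LYP-D3(BJ)/def2-SVP on the data set's geometries. The calculation gives the two products as follows: the reaction energy in electronic energy at B3LYP-D3/TZVP in the gas phase (between the molecules of the two sides, each as the data set optimised it on its own) on channel 1, 16.0 kcal/mol, and that on channel 2, 16.0 kcal/mol, are about the same. For the heights of the saddle points, the barrier in electronic energy at B3LYP-D3/TZVP in the gas phase (above the reactant as the data set optimised it on its own) on channel 1, 74.5 kcal/mol, and that on channel 2, 75.0 kcal/mol, are about the same. As to the gap, the barrier in electronic energy at B3LYP-D3/TZVP in the gas phase (above the reactant as the data set optimised it on its own) of channel 2 and that of channel 1 lie 0.5 kcal/mol apart, which counts as about the same. The verdict of the calculation: channel 1 and channel 2 lie too close to name a winner.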